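The forecaster had the drawn structures, the bonds that change, the level and the medium, and it had no number of the calculation. The step as drawn: `C[CH2:5][N:3]1[CH:1](C(=O)O)[CH:7]1C>>C[CH2:5][CH:7](C)/[N:3]=[CH:1]/C(=O)O`. In the reactant a three-membered ring joins N3, C1 and C7. C1 carries the carboxylic acid group, C7 carries a methyl group, and N3 carries an ethyl group through C5. In the product C5 is bonded to C7, and N3 is doubly bonded to C1. So C7-C5 forms, C7-C1 breaks, C5-N3 breaks, and C1-N3 rises to a double bond.

What needs asking from here? Three things: what the step costs, how long the changing bonds are at the saddle point, and where that point lies along the path. The forecaster pictured a ring opening joined to a shift of the alkyl carbon from N3 to C7. The forecaster reasoned that alkyl groups would migrate poorly. It expected a saturated carbon passing between two atoms through a three-center arrangement to be costly, and it expected the forming double bond to help only in part. The forecaster expected C7-C1 to be stretched past a normal single bond but short of dissociation at the saddle point. The forecaster reasoned that C5 should already stand close to C7 for the shift to be concerted. It expected C7-C5 to be partly formed and slightly longer than C7-C1 because new bonds in alkyl shifts should lag. With each bond about midway, the saddle point should lie in the middle of the path.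

Now the numbers, and the cost comes first. What follows is electronic energy at ωB97M-V/def2-TZVP on geometries from B3LYP-D3(BJ)/def2-SVP in the gas phase wherever nothing else is named, with each barrier counted from the minimum at the reactant end of the path. Keeping the structures of the saddle point and of the minima on both sides as B3LYP-D3(BJ)/def2-SVP gave them, the barrier in electronic energy above the minimum at the reactant end of the path in the gas phase is 89.5 kcal/mol at B3LYP-D3(BJ)/def2-SVP, 86.8 kcal/mol at M06-2X/def2-TZVP and 85.2 kcal/mol at ωB97M-V/def2-TZVP. The blind forecast of 52.0 kcal/mol for the barrier in electronic energy above the minimum at the reactant end of the path at ωB97M-V/def2-TZVP//B3LYP-D3(BJ)/def2-SVP in the gas phase lies 33.2 kcal/mol under the calculated value. How do the two ends of the path compare? The calculation has a reaction energy of -11.0 kcal/mol in electronic energy between the minima at the two ends of the path at ωB97M-V/def2-TZVP//B3LYP-D3(BJ)/def2-SVP in the gas phase.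

What marks the saddle point itself? The optimised structure carries a single imaginary frequency of 606i cm-1. How close has C5 come to C7 there? For scale, the computed product has C7-C5 measuring 1.54 Å at the product end of the path. Next comes C7-C5 measuring 1.87 Å at the transition state. The forecast of 2.25 Å for C7-C5 is 0.38 Å longer than the calculated value.

What of the ring bond that has to break? The computed structures give C7-C1 measuring 1.51 Å at the reactant end of the path and C7-C1 measuring 1.51 Å at the transition state. The forecast of 2.20 Å for C7-C1 is 0.69 Å longer than the calculated value. That leaves the bond from C5 to nitrogen, with C5-N3 measuring 1.47 Å at the reactant end of the path and C5-N3 measuring 1.94 Å at the transition state.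

Bonding needs a second measure beside distance: the bond orders are of Wiberg's kind, in the IAO basis and the charges are IAO charges, at B3LYP-D3(BJ)/def2-SVP. The saddle structure shows C7-C5 with a bond order of 0.52 at the transition state, C7-C1 with a bond order of 0.88 and C5-N3 with a bond order of 0.39. Beside them stands C1-N3 with a bond order of 1.09. Does the charge on nitrogen move as well? The calculation assigns -0.27 e on N3 at the reactant end of the path, then -0.43 e on N3 at the transition state.

How far has each bond travelled from its start? C7-C5 has covered 53% of the way to its product bond order; C7-C1 has covered 5% of the way to its product bond order; C5-N3 has covered 61% of the way to its product bond order. On average the three forming and breaking bonds stand at 40% of their change in bond order. What of the sequence along the path? Along the path C5-N3 changes before C7-C1, and along the path C7-C1 lags behind C7-C5. On the place of the saddle point along the path, the blind forecast that the transition state would be central does not hold: this is an early transition state.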